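`C/[N:8]=[C:9](\c1ccc(C(=O)C(F)(F)F)cc1)[N:6]=[N+:5]=[N-:3]`

N8-N3 is the one bond that has to be made, and no bond breaks as drawn. In the same step N8-C9 and N6-N5 drop to single bonds and C9-N6 gains double-bond character. The starting material is `C/[N:8]=[C:9](/[N:6]=[N+:5]=[N-:3])c1ccc(C(=O)C(F)(F)F)cc1`. In it, N8 is an imine nitrogen and N3 is the end nitrogen of an azide group on the same molecule, so this is a closure within one molecule, with no second reactant to bring in. The reacting atoms run in an open chain: N8, C9, N6, N5, N3. The azide group is attached to C9 through N6, and it is drawn with a positive charge on N5 and a negative charge on N3.

Now the groups on that chain. N8 carries a methyl group. C9 carries a benzene ring, and at the para position of that ring stands a trifluoroacetyl group, a ketone carbonyl with a trifluoromethyl group on its carbon. None of the bonds in these groups is among those that change.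

The labelled reaction is `C/[N:8]=[C:9](\c1ccc(C(=O)C(F)(F)F)cc1)[N:6]=[N+:5]=[N-:3]>>C[n:8]1[c:9](-c2ccc(C(=O)C(F)(F)F)cc2)[n:6][n:5][n:3]1`. The product is `C[n:8]1[n:3][n:5][n:6][c:9]1-c1ccc(C(=O)C(F)(F)F)cc1`, a tetrazole. Its ring has five members, four nitrogens and one carbon, and the molecule is drawn with no formal charges. The methyl group stays on N8, now a ring nitrogen with N3 and C9 as its neighbours in the ring. The benzene ring stays on C9, the one ring carbon, which stands between N8 and N6. N5 stands between N6 and N3. The trifluoroacetyl group stays where it was, now para to the tetrazole on the benzene ring.

As drawn, this reaction is an azide-tetrazole ring closure; a card of that class is counted over 32 such reactions that we have computed ourselves, each with a path that joins its two ends; all of them start from an N-methylbenzimidoyl azide with a group in the para position. At ωB97M-V/def2-TZVP//B3LYP-D3(BJ)/def2-SVP in the gas phase, all energies are electronic; a barrier counts from the minimum at the reactant end of the path. Eight of ten barriers of the card lie between 13.7 kcal/mol and 13.9 kcal/mol; the median is 13.8 kcal/mol. How far such an estimate carries, the members show: left out in turn and given the median of the others, they are missed by 0.1 kcal/mol on the mean; for 100% of them the estimate lies within two kcal/mol. For this reaction the estimate, the median of the other members, is 13.8 kcal/mol. Computed for this reaction itself, the barrier is 14.0 kcal/mol. Against the card's middle eight tenths this barrier lies at the span's upper edge. The estimate missed by 0.2 kcal/mol, too low; that is about as large as the card's mean error of 0.1 kcal/mol. At the saddle point, N8-N3: between 2.19 Å and 2.20 Å in eight of ten of the card's reactions, 2.20 Å by the card's estimate, 2.19 Å in the calculation. Judged by how far the bond changes have come, the transition state is early.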